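I start from the frontier orbitals, and the two molecules need names for that: partner A is `O=[C:3]=[C:4](F)F`, which bears C3 and C4, and partner B is `C[C:1]#[C:7]C1CCCC1`, which bears C1 and C7. The calculation places the HOMO of partner A at -6.6 eV at B3LYP-D3(BJ)/def2-SVP and the LUMO of partner A at -2.8 eV at B3LYP-D3(BJ)/def2-SVP. Beside them stand the HOMO of partner B at -6.7 eV at B3LYP-D3(BJ)/def2-SVP and the LUMO of partner B at 1.2 eV at B3LYP-D3(BJ)/def2-SVP. Which pairing of filled and empty orbitals is the closer one? The gap from the HOMO of partner A to the LUMO of partner B at B3LYP-D3(BJ)/def2-SVP, 7.8 eV, is larger than the gap from the HOMO of partner B to the LUMO of partner A at B3LYP-D3(BJ)/def2-SVP, 3.9 eV.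

Now the drawing on the bench notebook page: `O=[C:3]=[C:4](F)F.C[C:1]#[C:7]C1CCCC1>>C[C:1]1=[C:7](C2CCCC2)[C:4](F)(F)[C:3]1=O`. As drawn, from left to right, this step is a [2+2] cycloaddition of a ketene with an alkyne to a cyclobutenone.

Reading the structures, C3 carries the oxygen and C4 carries the two fluorines. On the alkyne, C1 carries a methyl group and C7 carries the cyclopentyl ring. Two bonds form, C4-C7 and C3-C1. The C4-C3 double bond drops to a single bond, and the C1-C7 triple bond ends up as the double bond of the product. The product holds a four-membered ring. As a synthetic chemist I want to know three things. Do the two new bonds grow at the same pace? Which partner gives electrons? What does it cost to bend each partner into shape?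

To follow the bonds, one note on terms: by bond order is meant the Wiberg bond order in the IAO basis, by charge the IAO charge, at B3LYP-D3(BJ)/def2-SVP. The optimised saddle point has C4-C7 at 2.73 Å and C3-C1 at 1.94 Å at the transition state. The finished ring has a C4-C7 distance of 1.52 Å at the product end of the path and a C3-C1 distance of 1.49 Å. How far has each bond come? C3-C1 has made 33% of its change in bond order at the transition state, and C4-C7 has made 7% of its change in bond order. Along the path C4-C7 lags behind C3-C1. The path runs in two stages through a single transition state, with no minimum between them. The saddle point has a single imaginary frequency of 277i cm-1, and in that motion C3-C1 makes up 96% of the stretching of the two forming bonds in the imaginary mode.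

Where on the road from the starting materials to the product does this point lie? The saddle point is early, and the two forming bonds have made 20% of their change in bond order on average at the transition state.

Which way do the electrons go? Partner B has given up 0.29 e of charge at the transition state, and partner A has taken up 0.29 e of charge at the transition state.

Then the bending bill. The electronic distortion energy of partner B at B3LYP-D3(BJ)/def2-SVP in the gas phase, 3.3 kcal/mol, is smaller than that of partner A, 15.9 kcal/mol. Against that bill stands an electronic interaction energy of -21.6 kcal/mol between the two distorted partners at the transition state at B3LYP-D3(BJ)/def2-SVP in the gas phase.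

How high is the barrier? What follows is electronic energy with zero-point energy at PBE0-D3(BJ)/def2-TZVP on geometries from B3LYP-D3(BJ)/def2-SVP in the gas phase, with each barrier counted from the separated molecules, wherever nothing else is named. The calculation gives a -2.3 kcal/mol barrier in electronic energy with zero-point energy above the separated molecules at PBE0-D3(BJ)/def2-TZVP//B3LYP-D3(BJ)/def2-SVP in the gas phase. The second count of the climb comes out as a 1.3 kcal/mol barrier in electronic energy with zero-point energy above the complex of the two partners at PBE0-D3(BJ)/def2-TZVP//B3LYP-D3(BJ)/def2-SVP in the gas phase. The minus sign means that the saddle point lies below the separated molecules, which first bind to a complex 3.6 kcal/mol below them.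

And where does the step end? The two sides of the drawing stand apart by a -76.5 kcal/mol reaction energy in electronic energy with zero-point energy between the separate, relaxed molecules of the two sides at PBE0-D3(BJ)/def2-TZVP//B3LYP-D3(BJ)/def2-SVP in the gas phase.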